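Let me read the step as drawn: `C1([C@@H]([C@@H]2N1C(C([N:7]([CH2:9])C)=O)=C(COC(C)=O)[C@H](C)S2(=O)=O)OC)=O.O=C([CH:4]=[CH2:1])OC>>[CH2:9]([N:7](C(C1=C(COC(=O)C)[C@H](C)S(=O)(=O)[C@H]2N1C([C@@H]2OC)=O)=O)C)[CH2:1][CH:4]C(OC)=O`.

The forecaster thought that the radical at C9 would attack the terminal carbon C1 of the alkene. The change drawn is an addition of a carbon radical to an alkene that carries an acceptor group. The forecaster reasoned that the lone pair on N7 would stabilise the radical at C9. It reasoned that the amide carbonyl would tie up part of that lone pair, and it judged the radical fairly reactive and moderately nucleophilic. The lactam-sulfone framework should temper that nucleophilicity slightly. A polar match with the acrylate should be favourable, since charge could flow from the radical into the low-lying acceptor orbital of the alkene. The unsubstituted terminal carbon C1 should be easy to reach. The forecaster expected a clearly exothermic step, because a carbon-carbon single bond would replace the pi bond of the alkene and the ester group would delocalise the new radical on C4. That should mean an early transition state with a long forming bond.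

The forecaster assumed that the full translational entropy penalty would not apply to the barrier. It expected weak contacts between the partners to be partly lost at the aligned geometry, and it expected some low-mode entropy to be lost as well. Thermal and entropic terms should add to the electronic barrier in free energy.

Now I turn to the calculation. Gas-phase free energy (298 K and 1 atm, low modes treated after Grimme) is meant, measured from the complex of the two partners. A neural network potential named OrbMol v2 gave energies and structures.

I read the drawn reactants again. C9 is a methylene carbon on N7, and C4 carries the ester group. C9-C1 forms in this step. The transition state shows C9-C1 measuring 2.27 Å at the saddle point. The forecast of 2.29 Å for C9-C1 ended up 0.02 Å too long. In the product I find C9-C1 of length 1.54 Å at the product end of the path.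

The alkene bond comes next. In the drawn product C1-C4 becomes single. The three pictures give a C1-C4 distance of 1.33 Å at the reactant end of the path, C1-C4 at 1.35 Å at the saddle point and C1-C4 at 1.48 Å in the path's last minimum. Then N7-C9, drawn single on both sides. Its three pictures give an N7-C9 separation of 1.37 Å at the reactant end of the path, N7-C9 at 1.38 Å at the saddle point and N7-C9 at 1.45 Å at the product end.

I commit to these lengths and turn to the energy. This step has a reaction energy that comes to -18.1 kcal/mol from the first minimum to the last. One question remains: how high is the climb? The step faces an 8.4 kcal/mol barrier. The blind guess of 9.5 kcal/mol for the barrier ended up 1.1 kcal/mol too high. One arrangement and conformer of the partners was followed, and a lower one may exist. The potential approximates ωB97M-V in def2-TZVPD.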